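Study notes on this step, starting from the drawing. In the alkyne `FC(F)(F)[C:3]#[CH:5]`, C3 carries the trifluoromethyl group, C5 carries one hydrogen, and a triple bond joins the two. In the borane `c1ccc2c(c1)O[BH:1]O2`, B1 holds H1 and two ring oxygens. Those oxygens belong to a five-membered ring fused to a benzene ring. The drawn result is `FC(F)(F)[C:3](=[CH2:5])[B:1]1Oc2ccccc2O1`, with B1 on C3, the carbon that bears the trifluoromethyl group, and the former H1 on C5. The left side holds two separate molecules and the right side holds one. C5 is now a methylene end, with its own hydrogen and the former H1 on it.

The step drawn here, read from left to right, is a hydroboration of an alkyne by a free monomeric borane, boron and hydrogen adding to one side over four centres.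

Two bonds form and one breaks: C3-B1 and C5-H1 are the new ones, and B1-H1 is lost. C3-C5 is drawn triple on the left and double on the right. The benzene ring, both boron-oxygen bonds and the three carbon-fluorine bonds appear on both sides of the arrow, so the labels to keep in view are few.

Conventions for these notes: energies are given in electronic energy at B3LYP-D3(BJ)/def2-SVP in the gas phase and a barrier is counted from the complex of the two partners, unless something else is named. Also, bond orders are Wiberg bond orders in the IAO basis.

The three distances to watch along the path are C3-B1, C5-H1 and B1-H1. 2% of the way along the stretch of the path in which the bonds change, the electronic energy at B3LYP-D3(BJ)/def2-SVP in the gas phase lies 20.2 kcal/mol above the complex of the two partners; C3-B1 measures 2.35 Å (bond order 0.13), C5-H1 measures 2.28 Å (0.00), B1-H1 measures 1.19 Å (0.93).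

Where does the transition state lie? The transition state lies at 46% of the stretch of the path in which the bonds change.

How high is the barrier? The calculation finds a barrier that comes to 36.8 kcal/mol above the complex of the two partners, in electronic energy at B3LYP-D3(BJ)/def2-SVP in the gas phase. The second figure for the same saddle point is a barrier that comes to 38.5 kcal/mol above the complex of the two partners, in electronic energy at ωB97M-V/def2-TZVP//B3LYP-D3(BJ)/def2-SVP in the gas phase.

How far have the bonds come at that saddle point? Early or late is judged here by the bond orders: on average the three forming and breaking bonds have come 34% of their way at the transition state (early under 40%, late over 60%), which makes it early; the place on the way, in per cent of the stretch, is a second measure. Looking at the two new bonds, at the transition state, C3-B1 is further along than C5-H1. The path has a single stage.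

Back to the three labels C3-B1, C5-H1 and B1-H1 on the other side of the saddle point: 97% of the way along the stretch of the path in which the bonds change, the electronic energy at B3LYP-D3(BJ)/def2-SVP in the gas phase lies 5.1 kcal/mol below the complex of the two partners; C3-B1 measures 1.51 Å (bond order 0.91), C5-H1 measures 1.11 Å (0.90), B1-H1 measures 2.05 Å (0.04).

The path goes on beyond the point at 97% of that stretch: the energy there is still 50.2 kcal/mol above the minimum at the product end of the path. For the whole step there is a reaction energy that comes to -55.3 kcal/mol between the minima at the two ends of the path, in electronic energy at B3LYP-D3(BJ)/def2-SVP in the gas phase.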